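In `COc1cccc([C:2]#[C:5][CH2:6][N+:8](C)(C)[O-:3])c1`, N8 carries two methyl groups, the oxygen O3 and the methylene carbon C6, with a formal positive charge on N8 and a formal negative charge on O3. C6 is joined to the alkyne carbon C5, and the other alkyne carbon, C2, carries a meta-methoxyphenyl ring. The reaction as drawn is `COc1cccc([C:2]#[C:5][CH2:6][N+:8](C)(C)[O-:3])c1>>COc1cccc([C:2](=[C:5]=[CH2:6])[O:3][N:8](C)C)c1`. As drawn, from left to right, this step is a [2,3] shift of propargylamine N-oxides to O-allenyl hydroxylamines. Reading the drawn structures, C2-O3 forms and C6-N8 breaks, while C5-C6 rises to a double bond and the triple bond C2-C5 becomes a double bond.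

The forecaster reasoned that the separated charges of the reactant would leave it high in energy and that the neutral product would gain much from collapsing them. It thought that the new carbon-oxygen bond would be stronger than the lost carbon-nitrogen bond, and it expected the cost of turning the alkyne into an allene to be small beside the gain from neutralizing the charges. It concluded that the reaction should run downhill. For the barrier, the forecaster thought that O3 would be a strong nucleophile and that the aryl ring would activate C2. It expected the bending of the alkyne and the stretching of C6-N8 to add some cost. It guessed the height of the barrier from these factors.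

Throughout, energies are given in electronic energy at ωB97M-V/def2-TZVP//B3LYP-D3(BJ)/def2-SVP in the gas phase, unless something else is named, and a barrier is counted from the reactant at its lowest located minimum. The calculation finds a barrier of 22.8 kcal/mol in electronic energy above the reactant at its lowest located minimum at ωB97M-V/def2-TZVP//B3LYP-D3(BJ)/def2-SVP in the gas phase. As to that height, the blind forecast of 21.0 kcal/mol for the barrier in electronic energy above the reactant at its lowest located minimum at ωB97M-V/def2-TZVP//B3LYP-D3(BJ)/def2-SVP in the gas phase lies 1.8 kcal/mol under the calculated value and counts as a hit.

With zero-point energy included, the saddle point stands at a barrier of 21.1 kcal/mol in electronic energy with zero-point energy above the reactant at its lowest located minimum at ωB97M-V/def2-TZVP//B3LYP-D3(BJ)/def2-SVP in the gas phase. The enthalpy gives a barrier of 21.0 kcal/mol in enthalpy above the reactant at its lowest located minimum at ωB97M-V/def2-TZVP//B3LYP-D3(BJ)/def2-SVP in the gas phase. Passing to free energy brings a barrier of 21.9 kcal/mol in free energy (harmonic, 1 atm) above the reactant at its lowest located minimum at ωB97M-V/def2-TZVP//B3LYP-D3(BJ)/def2-SVP in the gas phase. The treatment of low modes after Grimme places each vibration's entropy between that of a harmonic oscillator and that of a free rotor, the softer vibrations lying closer to the rotor, while zero-point energy and enthalpy stay harmonic. That treatment yields a barrier of 21.5 kcal/mol in free energy (low modes after Grimme, 1 atm) above the reactant at its lowest located minimum at ωB97M-V/def2-TZVP//B3LYP-D3(BJ)/def2-SVP in the gas phase. Under the other standard state, the harmonic treatment comes to a barrier of 21.9 kcal/mol in free energy (harmonic, 1 M) above the reactant at its lowest located minimum at ωB97M-V/def2-TZVP//B3LYP-D3(BJ)/def2-SVP in the gas phase, and the Grimme treatment to a barrier of 21.5 kcal/mol in free energy (low modes after Grimme, 1 M) above the reactant at its lowest located minimum at ωB97M-V/def2-TZVP//B3LYP-D3(BJ)/def2-SVP in the gas phase.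

The count can also start where the path itself starts, which gives a barrier of 20.6 kcal/mol in electronic energy above the minimum at the reactant end of the path at ωB97M-V/def2-TZVP//B3LYP-D3(BJ)/def2-SVP in the gas phase.

The path ends with a reaction energy of -15.2 kcal/mol in electronic energy between the minima at the two ends of the path at ωB97M-V/def2-TZVP//B3LYP-D3(BJ)/def2-SVP in the gas phase. The same two ends show a reaction energy of -21.8 kcal/mol in electronic energy between the minima at the two ends of the path at B3LYP-D3(BJ)/def2-SVP in the gas phase. The separate molecules show a reaction energy of -12.9 kcal/mol in electronic energy between the separate, relaxed molecules of the two sides at ωB97M-V/def2-TZVP//B3LYP-D3(BJ)/def2-SVP in the gas phase. The blind forecast of -31.0 kcal/mol for the reaction energy in electronic energy between the separate, relaxed molecules of the two sides at ωB97M-V/def2-TZVP//B3LYP-D3(BJ)/def2-SVP in the gas phase lies 18.1 kcal/mol under the calculated value.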